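`O=[C:5]1[CH2:2]/[C:9](=C\Cc2ccccc2)[O:3]1`

The bonds at stake are C2-C5 and O3-C9, in this reaction: `O=[C:5]1[CH2:2]/[C:9](=C\Cc2ccccc2)[O:3]1>>O=[C:5]=[O:3].C(Cc1ccccc1)=[C:9]=[CH2:2]`. As drawn, from left to right, this step is a loss of carbon dioxide from a 4-alkylidene beta-lactone to an allene. The reactant is a four-membered ring of C5, C2, C9 and O3. C5 is the carbonyl carbon of the ring: it carries a doubly bonded oxygen outside the ring and is joined to C2 on one side and to the ring oxygen O3 on the other. C2 is a methylene carbon with two hydrogens. C9 carries no hydrogen; its third partner is a carbon outside the ring, held by a double bond, and that carbon bears one hydrogen and a benzyl group. C2-C5 breaks, and C5 keeps O3 and its carbonyl oxygen as its two partners. C5-O3 rises to a double bond, which gives carbon dioxide, `O=[C:5]=[O:3]`. O3-C9 breaks as well, and C2-C9 rises to a double bond. C9 then holds two double bonds, one to C2 and one to the carbon bearing the benzyl group, in the allene `C=C=CCc1ccccc1`. The geometries are those optimised in the gas phase, and a solvent model enters by single-point energies on them; the level is B3LYP-D3(BJ)/def2-SVP throughout, and the kind of energy is electronic; barriers are heights above the reactant at its lowest located minimum. In the gas phase this step's barrier is 47.5 kcal/mol; in a conductor-like polarizable continuum model of toluene it is 45.9 kcal/mol, a shift of -1.6 kcal/mol with the change of medium. In the class as counted, 60 steps, the same change of medium shifts the barrier by -1.1 kcal/mol in the median, and by -1.9 kcal/mol to -0.2 kcal/mol in eight of ten; this step, itself counted, lies within that span. When a further step of the class is taken up, its barrier in the gas phase less 1.1 kcal/mol stands for the one in the conductor-like model of toluene, the margin being 0.9 kcal/mol (so far does the span reach from its median); the margin is on the shift alone, not on how true the continuum model is; with 0.9 kcal/mol of margin on 1.1 kcal/mol, eight cases of ten share the sign of the shift, while its size runs from -1.9 kcal/mol to -0.2 kcal/mol. Carried out on this step, the rule gives 47.5 kcal/mol less 1.1 kcal/mol, that is 46.4 kcal/mol, and the calculation in the conductor-like model of toluene has 45.9 kcal/mol; the gap, 0.5 kcal/mol, lies inside the margin; with nothing taken off the gap would be 1.6 kcal/mol.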